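Which bonds change when this palladium complex reacts? Here is the step, start and end together:

`[Pd+:6]<-1(<-[CH2:5]=[CH:3]1C#N)(<-[P:4](C)(C)C)([c:2]1cc(cc(c1)Cl)-c1cnc2c(C=CS(O2)(=O)=O)c1)<-[P:1](C)(C)C>>[Pd+:6]<-1<-2([C@H:3]([CH2:5][c:2]32[cH]1c(Cl)cc(c3)-c1cc2C=CS(=O)(=O)Oc2nc1)C#N)(<-[P:4](C)(C)C)<-[P:1](C)(C)C`

As drawn, C2-C5 forms, Pd6-C5 breaks and Pd6-C2 loosens. What happens here is the shift of an aryl carbon from cationic palladium to a bound alkene. To read the picture, begin with its notation: arrows mark atoms through which ligands lend electrons to the metal, and neighbouring carbons with arrows are held side-on as one unit. The source of both geometries and energies is the neural network potential OrbMol v2.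

Now list what sits on the metal. Pd6 holds the aryl ring through C2, and that ring carries a chlorine and a pyridine ring fused to a cyclic sulfonate ester. Pd6 also holds the alkene C3-C5, where C3 bears a nitrile group and C5 is a methylene end. The ligands on Pd6 at the start include two trimethylphosphine ligands. The complex holds one positive charge overall, and no counterion was included. On Pd6, C2 lies opposite P1 at the start and C3 opposite P4 at the end; rearranged forms were left out. At the start the alkene already lies in the plane of the other ligands, and the cost of turning it from an upright form is not counted. In the end structure, C5 is bonded to both C2 and C3, and Pd6 holds C3, which still carries its nitrile group.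

The forecaster saw the structures, the type of step, the method and a remark on the start, and no number. The forecaster began from the square arrangement at the metal: the aryl and the alkene were already neighbours, and no ligand had to move or leave first. The positive charge and the electron-poor alkene made C5 a good acceptor for the migrating aryl, and attack at that unsubstituted end left the nitrile-bearing carbon C3 on the metal, the outcome it favoured. It reasoned that the small, strongly donating phosphines crowded the plane and that P1 pushed on the aryl from the opposite side, which helped migration a little, while the firmly held alkene and a somewhat poorer migrating ring held it back, and it settled on a moderate barrier. It pictured a fairly early to central saddle point, with the aryl ring tilting its pi face toward C5 and Pd6-C2 stretched only a little beyond a normal metal-aryl bond. Finally it weighed an alkene pi bond traded for a carbon-carbon sigma bond, with a metal-alkyl bond kept and a weak, strained side-on contact with the arene partly filling the vacant site, and it looked for a clearly exothermic step.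

Here is what the calculation found, starting with the new bond. Before the step C2-C5 is 2.60 Å, at the transition state 2.06 Å, after the step 1.51 Å. The guess for C2-C5 at the transition state, 2.03 Å, turned out 0.03 Å too short. Next comes the aryl carbon on the metal. Pd6-C2 is 2.06 Å before the step and 2.15 Å at the saddle point. The guess for Pd6-C2 in the transition state, 2.12 Å, ended up 0.03 Å too short. Then the carbon that leaves the metal: before the step Pd6-C5 is 2.41 Å, at the saddle point 2.34 Å, after the step 2.83 Å. C3-C5 runs from 1.36 Å through 1.42 Å at the transition state to 1.53 Å, and Pd6-C3 moves from 2.14 Å at the saddle point to 2.09 Å after the step. Pd6-P1 stands at 2.33 Å at the saddle point, against 2.42 Å before the step and 2.27 Å after the step. Pd6-P4 stands at 2.33 Å in the transition structure, against 2.29 Å before the step and 2.40 Å after the step. The angle P1-Pd6-P4 is 94° before the step, 94° at the saddle and 95° after the step. The ring that moved stays on Pd6 at the end, side-on through C2 and its neighbour. OrbMol v2 approximates ωB97M-V/def2-TZVPD; a small network trained at that level on similar steps corrected its electronic energies. Turn now to the energies. Barriers count from the starting minimum, in gas-phase electronic energy, save where noted. The step climbs to a saddle point 5.0 kcal/mol above the start in electronic energy. One initial conformer lies behind the barrier. Set the forecast beside it: on the barrier in electronic energy the forecaster named 14.5 kcal/mol, which is 9.5 kcal/mol too high. The same crossing carries a free energy barrier of 5.4 kcal/mol at 298 K and one atmosphere (low modes after Grimme). The correction enters the electronic energy only, and the thermal terms are the potential's own. Then the balance of the whole step: the second minimum sits 22.8 kcal/mol below the first in electronic energy. The forecast of -15.0 kcal/mol for the end minus the start in electronic energy lay 7.8 kcal/mol too high. In free energy at 298 K, the end minus the start is -21.4 kcal/mol. The end minimum then faces an activation barrier of 27.8 kcal/mol in electronic energy for the way back.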